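Start with the bonds that have to go in `F[C:6]1=[CH:9][C@@H:3](c2ccccc2)[N:5]=[N:2][CH2:4]1>>F[C:6](/[CH:9]=[CH:3]\c1ccccc1)=[CH2:4].[N:5]#[N:2]`: C3-N5 and C4-N2 break, and they are the two ring bonds that join carbon to nitrogen. Which bonds form? As drawn, the step makes no new connection between atoms: every other change is a change of bond order along a connection already there.

Look at the reactant, `F[C:6]1=[CH:9][C@@H:3](c2ccccc2)[N:5]=[N:2][CH2:4]1`. Its six-membered ring runs C3, N5, N2, C4, C6, C9 and back to C3. N5 and N2 share a double bond, and C6 and C9 share another. C3 carries the phenyl group and one hydrogen, C4 is a methylene carbon, C6 carries the fluorine and C9 carries one hydrogen.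

What happens to the two nitrogens? With both carbon-nitrogen bonds gone, they have only each other, and N2-N5 rises to a triple bond. That pair leaves as dinitrogen, `N#N`.

And the four carbons? They stay in one open chain, C3, C9, C6, C4. C3 and C4 each give up a bond to nitrogen, so C3-C9 rises to a double bond and C6-C4 rises to a double bond, while C9-C6 drops to a single bond. You can do the bookkeeping with three curved arrows round the drawn ring: the pair of C3-N5 moves into C3-C9, the second pair of C9-C6 moves into C6-C4, and the pair of C4-N2 moves into N2-N5.

What you get is the diene `[CH2:4]=[C:6](F)/[CH:9]=[CH:3]\c1ccccc1`. C4 is now a methylene end, the fluorine is still on C6 and the phenyl group is still on C3. No hydrogen moves. As drawn, the phenyl group and C6 stand cis across C3-C9, and C3, a stereocentre in the reactant, is a stereocentre no longer.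

How high is the saddle point on this path?

Energies are electronic, at B3LYP-D3(BJ)/def2-SVP; the barrier is counted from the minimum at the reactant end of the path; each number in a solvent rests on single points at the gas-phase geometries and is set against the gas phase; 0.5 kcal/mol or less counts as about the same. The calculation gives this loss of dinitrogen a barrier of 9.1 kcal/mol in the gas phase. With the conductor-like model, acetonitrile raises the barrier by 2.0 kcal/mol; toluene raises it by 1.1 kcal/mol. With SMD, acetonitrile raises the barrier by 2.7 kcal/mol; toluene raises it by 1.4 kcal/mol. Between the conductor-like model and SMD the barrier differs most for acetonitrile: by 0.7 kcal/mol, SMD's being the higher. By charge is meant the IAO charge. The labelled atoms are the six atoms of the drawn ring, C3, C4, C6, C9, N2 and N5: at them C3-N5 and C4-N2 break, C3-C9 and C6-C4 rise to double bonds, N2-N5 rises to a triple bond and C9-C6 drops to a single bond. Signs aside, the labelled atoms bear about as much charge at the transition state as at the reactant end of the path. Of every 100 steps computed alike whose labelled atoms bear about as much charge, signs aside, at the transition state, acetonitrile in the conductor-like model lowers the barrier in 51, leaves it about the same in 33 and raises it in 16: this step is one of the 16 with the higher barrier; in SMD acetonitrile raises this step's barrier.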